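`C/[N+:1]([O-:7])=[CH:3]/c1ccccc1F.N#CC[C:4]#[CH:2]`

Five atoms make up the ring in which the bonds change: O7, N1 and C3 of the nitrone, and C4 and C2 of the alkyne. Here is the drawing: `C/[N+:1]([O-:7])=[CH:3]/c1ccccc1F.N#CC[C:4]#[CH:2]>>C[N:1]1[O:7][CH:2]=[C:4](CC#N)[C@H:3]1c1ccccc1F`. As drawn, from left to right, this step is a 1,3-dipolar cycloaddition of a nitrone to an alkyne.

On the nitrone, N1 carries a methyl group and the formal positive charge, and O7 carries the negative one. C3 bears one hydrogen and a fluorophenyl ring, with the fluorine next to the point of attachment. On the alkyne, C2 is the end carbon with its hydrogen, and C4 bears a methylene with the cyano group on it.

Reading the drawing as a chemist planning the reaction, each end of the nitrone unit finds one end of the alkyne: O7 goes to the end carbon C2, and C3 goes to the inner carbon C4. Two bonds form, C3-C4 and O7-C2. C3-N1 drops to a single bond. The triple bond C4-C2 ends up as the double bond of the new ring, and the new ring holds N1, O7, C2, C4 and C3. Nothing leaves, so every atom of both molecules ends up in the product. The fluorophenyl ring stays on C3 and the arm with the cyano group stays on C4.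

For what comes next, unless the sentence names something else, read every energy as electronic energy at B3LYP-D3(BJ)/def2-SVP in the gas phase and every barrier as measured from the complex of the two partners. Charges are IAO charges and bond orders are Wiberg bond orders in the IAO basis.

The two gaps to watch are C3-C4 and O7-C2. 1% into the stretch of the path in which the bonds change, the electronic energy at B3LYP-D3(BJ)/def2-SVP in the gas phase stands at 8.3 kcal/mol above the complex of the two partners; C3-C4 is 2.70 Å long (bond order 0.05), O7-C2 is 2.42 Å long (0.07).

How high is the pass that these atoms have to cross? The calculation gives a 19.0 kcal/mol barrier at B3LYP-D3(BJ)/def2-SVP in the gas phase, in electronic energy, above the complex of the two partners. Single-point energies on the same geometry give a 21.1 kcal/mol barrier at ωB97M-V/def2-TZVP//B3LYP-D3(BJ)/def2-SVP in the gas phase, in electronic energy, above the complex of the two partners.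

Where on the way does the transition state lie? The transition state comes at 42% of the stretch of the path in which the bonds change. Judged by how far the bond changes have come at the transition state, 33% on average (under 40% early, over 60% late), the transition state is early; the per cent of the stretch says where it lies on the way, which is another measure.

And do C3-C4 and O7-C2 change one after the other, or as a pair? Along the path C3-C4 and O7-C2 change together. O7-C2 and C3-C4 are about equally far along at the transition state.

Now back to the same atoms, C3 with C4 and O7 with C2. 50% into the stretch of the path in which the bonds change, the electronic energy at B3LYP-D3(BJ)/def2-SVP in the gas phase stands at 18.2 kcal/mol above the complex of the two partners; C3-C4 is 2.13 Å long (bond order 0.43), O7-C2 is 1.93 Å long (0.48).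

The point at 50% of that stretch is not the path's end: its energy stands 54.9 kcal/mol above the minimum at the product end of the path. The whole step has a reaction energy of -36.7 kcal/mol at B3LYP-D3(BJ)/def2-SVP in the gas phase, in electronic energy, between the minima at the two ends of the path.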